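`C[Si:5](C)(C)[C@@H:6]1[CH:4]=[CH:2][CH:9]=[C:1]1F`

The trimethylsilyl group is attached through Si5 to C6, the one saturated carbon of the ring, and C6 carries a single hydrogen besides. Fluorine stands on C1, one ring neighbour of C6. The other ring neighbour, C4, carries hydrogen and no other group. The reactant, `C[Si:5](C)(C)[C@@H:6]1[CH:4]=[CH:2][CH:9]=[C:1]1F`, is built on a five-membered carbon ring with two double bonds, and these two are joined to each other by a single bond. C1 is one of the doubly bonded carbons, so the fluorine lies on an unsaturated ring atom directly next to the carbon that holds silicon. Silicon carries three methyl groups, and they stay on it in the product.

In this step the silicon passes from C6 to C4, the ring neighbour that has no fluorine: Si5-C4 forms and Si5-C6 breaks. The ring bonds change in the same step. C6-C1 rises to a double bond, and C2-C9 rises to a double bond. C4-C2 drops to a single bond, and C9-C1 drops to a single bond.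

The product, `C[Si:5](C)(C)[C@@H:4]1[CH:2]=[CH:9][C:1](F)=[CH:6]1`, is again a five-membered carbon ring with two double bonds. Its saturated carbon is now C4, which bears the trimethylsilyl group and one hydrogen. C6 has become a doubly bonded ring carbon with one hydrogen, and it stands between C4 and C1. Fluorine remains on C1, so one ring atom now separates the fluorine-bearing carbon from the silicon-bearing carbon. C2 and C9 carry one hydrogen each in both structures.

43 reactions that we have computed ourselves make up a card of this reaction's class: each, as drawn, a [1,5]-sigmatropic shift of a silyl group around a cyclopentadiene ring, each with a path that joins its two ends; all of them are computed here along the path that moves the silyl group from the saturated ring carbon to the neighbouring ring carbon on the side away from the ring's other group, and start from a 5-(dimethylsilyl)cyclopentadiene with a group at position 1, a 5-silylcyclopentadiene with a group at position 1 or a 5-(trimethylsilyl)cyclopentadiene with a group at position 1. At ωB97M-V/def2-TZVP//B3LYP-D3(BJ)/def2-SVP in the gas phase, all energies are electronic; a barrier counts from the minimum at the reactant end of the path. The card's barriers have a median of 12.8 kcal/mol; eight of ten lie between 12.3 kcal/mol and 14.3 kcal/mol. Tried on its own members, each left out in turn, the median of the others misses the calculated barrier by 0.7 kcal/mol on the mean; 91% of these estimates lie within two kcal/mol. The card's estimate for this reaction, made without it, comes to 12.8 kcal/mol. Calculated, the barrier is 15.0 kcal/mol. Against the card's middle eight tenths this barrier lies over the span's upper end. At 2.2 kcal/mol too low, the estimate's miss is larger than the card's mean error of 0.7 kcal/mol. At the saddle point, for Si5-C4 eight of ten of the card's reactions have 2.14 Å to 2.20 Å, the card estimates 2.15 Å, and the calculation gives 2.21 Å; for Si5-C6 eight of ten of the card's reactions have 2.14 Å to 2.19 Å, the card estimates 2.16 Å, and the calculation gives 2.18 Å. The saddle point is central, judged by how far the bond changes have come.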